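`[CH:8]#[N+:1][S-:2].C[C:6](C)=[CH:3]c1ccc(Br)cc1`

Given that C8-C6 and S2-C3 have to be made in `[CH:8]#[N+:1][S-:2].C[C:6](C)=[CH:3]c1ccc(Br)cc1>>C[C:6]1(C)[CH:8]=[N:1][S:2][C@@H:3]1c1ccc(Br)cc1`, what does the drawing of this step contain, and what is its barrier worth for a further step of the same class?

The step drawn here, read from left to right, is a 1,3-dipolar cycloaddition of a nitrile sulfide to an alkene.

The nitrile sulfide `[CH:8]#[N+:1][S-:2]` has one hydrogen on C8, a triple bond C8-N1, a formal positive charge on N1 and a formal negative charge on S2. The alkene `C[C:6](C)=[CH:3]c1ccc(Br)cc1` has its double bond at C6-C3; C6 carries two methyl groups, and C3 carries one hydrogen and a phenyl ring with bromine in the para position. C8-C6 forms between the carbon end of the nitrile sulfide and the alkene carbon with the two methyl groups. S2-C3 forms between the sulfur end and the alkene carbon with the aryl group. In the product `C[C:6]1(C)[CH:8]=[N:1][S:2][C@@H:3]1c1ccc(Br)cc1`, C8-N1 is a double bond, C6-C3 drops to a single bond, and neither N1 nor S2 carries a formal charge. This product is a five-membered ring of three carbons, one nitrogen and one sulfur. C3 is a stereocentre, drawn with one configuration.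

Nothing was optimised in a solvent model: the gas-phase geometries are kept, and the energy in such a model is computed on them as they are; every barrier is taken from the separated molecules; all barriers rest on electronic energies from B3LYP-D3(BJ)/def2-SVP. This step's barrier stands at 6.1 kcal/mol in the gas phase and at 7.2 kcal/mol in a conductor-like polarizable continuum model of toluene, and the shift is +1.1 kcal/mol. Looking at all 570 counted steps of this class, the median of the shifts is +1.4 kcal/mol, and +0.9 kcal/mol to +2.3 kcal/mol is the span of eight in ten; this step is one of the counted; it lies within that span. If a further step of this class is in question, the barrier in the conductor-like model of toluene is estimated as the one in the gas phase plus 1.4 kcal/mol; that estimate has a margin of 0.9 kcal/mol, the span's greatest distance from the median; what the margin covers is the shift's spread among the counted steps, not a model's error; at 0.9 kcal/mol the margin is over half of the median's 1.4 kcal/mol: the rule says which way the barrier shifts rather than how far. Worked through for this step, 6.1 kcal/mol plus 1.4 kcal/mol equals 7.5 kcal/mol; computed in the conductor-like model of toluene, the barrier is 7.2 kcal/mol, so that 0.3 kcal/mol lies between the two, inside the margin; without the 1.4 kcal/mol of the rule the gap is 1.1 kcal/mol.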